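The bonds to make and to break all stand in one line on the board: `[CH2:3]=[CH2:2].CN(C)/[C:7](=[N:4]/[H])[C:5](=O)O>>CN(C)[C:7]#[N:4].O=[C:5](O)[CH2:2][CH3:3]`. We have C3-H4 and C2-C5 to make, and H4-N4 and C5-C7 to break. Alongside these, C2-C3 drops to a single bond, and C7-N4, drawn double on the left, is drawn triple on the right. Let us read that in atoms. C7 carries the dimethylamino group, N4 with its hydrogen H4, and the acid carbon C5. So H4 passes from N4 to C3, and the acid group passes from C7 to C2. The two products are `CN(C)[C:7]#[N:4]` and `[CH3:3][CH2:2][C:5](=O)O`. At the saddle point the reacting atoms form a ring of six atoms: C3, H4, N4, C7, C5 and C2, in that order around it.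

The saddle point and the minima on both sides are optimised at B3LYP-D3(BJ)/def2-SVP, and every other level we write up is a single point on those geometries. Now the questions go on the board. How high is this saddle point? How far does that number differ from level to level? And what does each level give for the reaction energy?

What follows is electronic energy at B3LYP-D3(BJ)/def2-SVP in the gas phase wherever nothing else is named, with each barrier counted from the separated molecules. For the saddle point the calculation finds a barrier of 55.5 kcal/mol in electronic energy above the separated molecules at B3LYP-D3(BJ)/def2-SVP in the gas phase. Between the two sides of the step we have a reaction energy in electronic energy between the separate, relaxed molecules of the two sides at B3LYP-D3(BJ)/def2-SVP in the gas phase that comes to -13.3 kcal/mol.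

The next single point, B3LYP/def2-SVP, keeps the basis set of the optimisation and leaves out the dispersion term. What does it give? We write down a barrier of 61.0 kcal/mol in electronic energy above the separated molecules at B3LYP/def2-SVP//B3LYP-D3(BJ)/def2-SVP in the gas phase. Beside that goes a reaction energy in electronic energy between the separate, relaxed molecules of the two sides at B3LYP/def2-SVP//B3LYP-D3(BJ)/def2-SVP in the gas phase that comes to -15.0 kcal/mol. At B3LYP-D3(BJ)/def2-SVP, in electronic energy, the D3(BJ) dispersion term lowers the barrier, counted from the separated molecules, by 5.4 kcal/mol.

Then we turn to M06-2X/def2-TZVP, which brings a new functional and a new basis set. Here the saddle point comes out with a barrier of 65.1 kcal/mol in electronic energy above the separated molecules at M06-2X/def2-TZVP//B3LYP-D3(BJ)/def2-SVP in the gas phase. For the two sides we note a reaction energy in electronic energy between the separate, relaxed molecules of the two sides at M06-2X/def2-TZVP//B3LYP-D3(BJ)/def2-SVP in the gas phase that comes to -17.0 kcal/mol. Going from B3LYP-D3(BJ)/def2-SVP to M06-2X/def2-TZVP//B3LYP-D3(BJ)/def2-SVP, in electronic energy in the gas phase, raises the barrier, counted from the separated molecules, by 9.6 kcal/mol.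

One name is left on our list, ωB97M-V/def2-TZVP, with another functional on that same basis set. On those same geometries we write down a barrier of 66.9 kcal/mol in electronic energy above the separated molecules at ωB97M-V/def2-TZVP//B3LYP-D3(BJ)/def2-SVP in the gas phase. Next to it we put a reaction energy in electronic energy between the separate, relaxed molecules of the two sides at ωB97M-V/def2-TZVP//B3LYP-D3(BJ)/def2-SVP in the gas phase that comes to -15.8 kcal/mol. Going from B3LYP-D3(BJ)/def2-SVP to ωB97M-V/def2-TZVP//B3LYP-D3(BJ)/def2-SVP, in electronic energy in the gas phase, raises the barrier, counted from the separated molecules, by 11.4 kcal/mol.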